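In the bridged lactone `CO[C:4]1=[CH:3][C@@H:5]2[C:7](=O)[O:1][C@H:10]1[C:2](OC)=[C:8]2C`, C7 bears the carbonyl oxygen and links C5 to O1, and O1 is joined to C10. C8, next to C5, carries a methyl group, and C4 and C2, the two carbon neighbours of C10, each carry a methoxy group. The reaction as drawn, `CO[C:4]1=[CH:3][C@@H:5]2[C:7](=O)[O:1][C@H:10]1[C:2](OC)=[C:8]2C>>CO[c:4]1[cH:3][cH:5][c:8](C)[c:2](OC)[cH:10]1.O=[C:7]=[O:1]`, breaks C5-C7 and C10-O1 and releases carbon dioxide. The one change stands at C2: in `CO[C:4]1=[CH:3][C@@H:5]2[C:7](=O)[O:1][C@H:10]1[C:2](SC)=[C:8]2C`, the methylthio member, a methylthio group takes the place of the methoxy group there. C2 is in neither breaking bond; it stands next to C10, an end of C10-O1.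

From the structures one would expect the methoxy group on C2 to be the stronger pi donor, since an oxygen lone pair should overlap better with the carbon pi system than the diffuse sulfur lone pair. The forecaster reasoned that this conjugation would stabilise the methoxy reactant and would count for less at the transition state. The forecaster argued that the polarizable sulfur would smooth the charge redistribution as the bridge opened. The forecaster concluded that the methylthio member would have the lower barrier, and it guessed at the size of the gap.

Energies are given in electronic energy at ωB97M-V/def2-TZVP//B3LYP-D3(BJ)/def2-SVP in the gas phase, unless something else is named, and a barrier is counted from the reactant at its lowest located minimum. As to the direction, the blind forecast that the methylthio member would have the lower barrier does not hold: the barrier in electronic energy above the reactant at its lowest located minimum at ωB97M-V/def2-TZVP//B3LYP-D3(BJ)/def2-SVP in the gas phase for the methylthio member, 23.0 kcal/mol, is higher than that for the methoxy member, 21.1 kcal/mol. The blind forecast of 1.2 kcal/mol for the gap by which the methylthio member would lie below the other, both barriers taken in electronic energy above the reactant at its lowest located minimum at ωB97M-V/def2-TZVP//B3LYP-D3(BJ)/def2-SVP in the gas phase, came out 3.1 kcal/mol too large. In the calculation, the barrier in electronic energy above the reactant at its lowest located minimum at ωB97M-V/def2-TZVP//B3LYP-D3(BJ)/def2-SVP in the gas phase of the methylthio member lies 1.9 kcal/mol above that of the methoxy member.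

The optimised saddle point of the methoxy member shows C5-C7 at 1.70 Å and C10-O1 at 1.94 Å at the transition state of the methoxy member. Its methylthio counterpart shows C5-C7 at 1.73 Å and C10-O1 at 1.96 Å at the transition state of the methylthio member. Bond orders are Wiberg bond orders in the IAO basis, at B3LYP-D3(BJ)/def2-SVP. The two members are about the same in the C10-O1 distance, the share of its change in bond order that C5-C7 has made and the share of its change in bond order that C10-O1 has made, all at the transition state. Within each member, at the transition state of the methoxy member, C10-O1 is further along than C5-C7, and C10-O1 is further along than C5-C7 at the transition state of the methylthio member. On the position along the path, the transition state is early in both members. At the end of the step, the reaction energy in electronic energy between the separate, relaxed molecules of the two sides at ωB97M-V/def2-TZVP//B3LYP-D3(BJ)/def2-SVP in the gas phase for the methylthio member, -38.9 kcal/mol, is higher than that for the methoxy member, -44.8 kcal/mol. For the reader to set beside the barriers above, the barrier in electronic energy above the reactant at its lowest located minimum at B3LYP-D3(BJ)/def2-SVP in the gas phase for the methylthio member, 18.0 kcal/mol, is higher than that for the methoxy member, 16.2 kcal/mol.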